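`CC[C@:4]1(CC#N)[CH2:9][C:3](=O)[O:5]1>>CC[C:4](CC#N)=[O:5].O=[C:3]=[CH2:9]`

`CC[C@@:4]1(c2ccccc2OC)[CH2:9][C:3](=O)[O:5]1>>CC[C:4](c1ccccc1OC)=[O:5].O=[C:3]=[CH2:9]`

Read from left to right, both reactions drawn here are of one class: each is a [2+2] cycloreversion of a beta-lactone to a ketene and a carbonyl compound.

One group on C4 is swapped: cyanomethyl in the cyanomethyl member, 2-methoxyphenyl in the 2-methoxyphenyl member. The rest of the frame is common to both. Each reactant is a beta-lactone, a four-membered ring with a carbonyl group in it. Going round the ring: C4, then the methylene carbon C9, then the carbonyl carbon C3, then the ring oxygen O5, which closes back onto C4. C4 has no hydrogen: besides its two ring bonds it carries an ethyl group and the varied group.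

Bonds, once for both reactions: C4-C9 breaks and C3-O5 breaks, so the ring opens into two molecules. C9-C3 rises to a double bond, and C4-O5 rises to a double bond.

The varied group stands directly on C4, an atom that loses a bond. In the cyanomethyl member it is joined through a methylene carbon, and the cyano group hangs on that methylene, one carbon away from C4. In the 2-methoxyphenyl member a benzene ring carbon is joined straight to C4, and the methoxy group stands on the ring carbon next to that point of attachment.

Products: C9 and C3 leave with the carbonyl oxygen on C3 as ketene, the same molecule from both members. C4 and O5 stay behind as the carbonyl group of a ketone, which keeps the ethyl group and the varied group on C4.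

The numbers compared are barriers at B3LYP-D3(BJ)/def2-SVP in the gas phase; either member's barrier starts from the reactant at its lowest located minimum; at 1.0 kcal/mol or less a gap counts as too close to call; no structure is optimised anew for the other kind of energy: geometries and harmonic frequencies are those of B3LYP-D3(BJ)/def2-SVP; the free energies are for 298.15 K, each molecule taken as an ideal gas at 1 atm.

In electronic energy the calculation gives 54.2 kcal/mol for the cyanomethyl member and 48.5 kcal/mol for the 2-methoxyphenyl member: the two lie 5.7 kcal/mol apart, and the 2-methoxyphenyl member has the lower barrier.

The cyanomethyl member's barrier stands at 50.7 kcal/mol and the 2-methoxyphenyl member's at 46.0 kcal/mol in free energy; between the two lies a gap of 4.7 kcal/mol, the 2-methoxyphenyl member being the lower.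

Going from electronic energy to free energy, the barrier of the cyanomethyl member moves by -3.5 kcal/mol, that of the 2-methoxyphenyl member by -2.5 kcal/mol; the 2-methoxyphenyl member's barrier less the cyanomethyl member's makes a gap of -5.7 kcal/mol before the change and of -4.7 kcal/mol after, a move of 1.0 kcal/mol.

For the 170 pairs counted in this class, which 138 reactions make up, a single barrier moves by a median of 3.4 kcal/mol, the gap of a pair by a median of 0.5 kcal/mol, signs left aside; eight of ten gaps stay within 0.8 kcal/mol; 129 of the pairs have a gap that is called in electronic energy: in free energy the order is kept in 115 of these, turned round in none and too close to call in 14; this pair is one of those counted.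

If a further pair of this class is in question, the estimate of the gap in free energy is the gap in electronic energy, to within 0.8 kcal/mol in eight cases of ten; against a gap's 0.5 kcal/mol, a barrier's own median move is 3.4 kcal/mol: twice as much or more; these numbers leave aside how near the harmonic treatment comes to the truth.

The gap of this pair moves by 1.0 kcal/mol, which lies beyond the 0.8 kcal/mol that covers eight cases of ten; the pair's order holds: the 2-methoxyphenyl member has the lower barrier in electronic energy and in free energy.

How often such an estimate holds was counted on some computed cases of the class; for further cases it may hold less often.

The electronic barriers are better taken from ωB97M-V/def2-TZVP, which on the same geometries gives 58.3 kcal/mol for the cyanomethyl member and 56.2 kcal/mol for the 2-methoxyphenyl member.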